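On the alkene in `[N-:7]=[N+:2]=[O:1].COC(=O)O[CH:3]=[C:9](C)C>>COC(=O)O[C@H:3]1[N:7]=[N:2][O:1][C:9]1(C)C`, C3 carries one hydrogen and the oxygen of a methyl carbonate group, and C9 carries two methyl groups. The step drawn here, read from left to right, is a 1,3-dipolar cycloaddition of nitrous oxide to an alkene.

What stands on the left? Nitrous oxide is a chain of three atoms with N2 in the middle, doubly bonded to N7 at one end and to O1 at the other. N7 bears the formal negative charge and N2 the formal positive one. The second molecule has its carbon-carbon double bond between C3 and C9.

What stands on the right? A single molecule with no formal charges, built on a ring of five atoms: C3, N7, N2, O1 and C9, in that order. The ring has a double bond between N7 and N2. C3 bears four different groups and is drawn with one defined configuration.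

Which bonds are new, and which are gone? Two bonds form: O1-C9, to the carbon with the two methyl groups, and N7-C3, to the carbon with the methyl carbonate group. C9-C3 drops to a single bond, and O1-N2 drops to a single bond as well. No pair of atoms bonded on the left comes apart.

Both levels are run on one set of geometries, from B3LYP-D3(BJ)/def2-SVP; electronic energies in the gas phase are used throughout; each reaction energy is taken between the separate, relaxed molecules of the two sides. The reaction energy of this step is -7.6 kcal/mol at B3LYP-D3(BJ)/def2-SVP, -3.7 kcal/mol at B3LYP-D3(BJ)/def2-TZVP: the reaction energy shifts by +3.9 kcal/mol. In this class, with 284 steps counted, the same change of level shifts the reaction energy by +4.0 kcal/mol in the median, by +3.4 kcal/mol to +4.7 kcal/mol in eight of ten; this step is among those counted and lies inside that span. With a further step of this class in hand, add 4.0 kcal/mol to the value at B3LYP-D3(BJ)/def2-SVP, and the result estimates that step's reaction energy at B3LYP-D3(BJ)/def2-TZVP, with a margin of 0.7 kcal/mol (how far that span reaches from its median); it is the shift's spread that the margin measures: how near either level comes to the true value is another matter. Applied to this step, the rule turns -7.6 kcal/mol into -3.6 kcal/mol (plus 4.0 kcal/mol); the value computed at B3LYP-D3(BJ)/def2-TZVP is -3.7 kcal/mol, a gap of 0.1 kcal/mol, inside the margin; the rule aside, 3.9 kcal/mol separates the value at B3LYP-D3(BJ)/def2-SVP from the value at B3LYP-D3(BJ)/def2-TZVP. With the geometries unchanged, a better level, ωB97M-V/def2-TZVP, gives this step a reaction energy of -13.6 kcal/mol.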